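`C/[CH:6]=[CH:8]\CC#N.Clc1ccc([C:2](=[O:9])[O:5][OH:1])cc1>>C[C@H:6]1[C@@H:8](CC#N)[O:1]1.Clc1ccc([C:2]([OH:9])=[O:5])cc1`

`C/[CH:6]=[CH:8]\OC(F)(F)F.Clc1ccc([C:2](=[O:9])[O:5][OH:1])cc1>>C[C@H:6]1[C@@H:8](OC(F)(F)F)[O:1]1.Clc1ccc([C:2]([OH:9])=[O:5])cc1`

One class holds both reactions shown: taken from left to right as drawn, either one is an epoxidation of an alkene by a peracid (the Prilezhaev reaction).

One group is swapped between the two structures: a cyanomethyl group in the cyanomethyl member, a trifluoromethoxy group in the trifluoromethoxy member. The rest of the drawing is identical in both reactions, so I can read them as one. On the left-hand side of each stand two molecules. One is an alkene, with a double bond between C6 and C8 and a methyl group on C6. The other is para-chloroperbenzoic acid, with C2 as its carbonyl carbon, O9 as its carbonyl oxygen, and a chain running from C2 through O5 and O1 to H1. On the right-hand side stand an epoxide and para-chlorobenzoic acid. The epoxide is a three-membered ring of two carbons and one oxygen. Its ring atoms are C6, C8 and O1.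

The right-hand side has three bonds that the left-hand side lacks: C6-O1, C8-O1 and H1-O9. Two bonds are gone: O1-H1 and O1-O5. As drawn, C6-C8 drops to a single bond, C2-O9 drops to a single bond, and O5-C2 rises to a double bond.

The swapped group stands directly on C8, an atom whose bonds change, on both sides: on an alkene carbon on the left, on an epoxide ring carbon on the right. In the cyanomethyl member a methylene carbon joins C8 to the cyano group. In the trifluoromethoxy member an oxygen joins C8 to the trifluoromethyl group.

What is compared throughout is the electronic reaction energy in the gas phase; both reaction energies are defined alike: the difference between the separate, relaxed molecules of the two sides, with the left-hand side subtracted; lower means further towards the negative; at 1.0 kcal/mol or less apart, two reaction energies are too close to call; the same structures, those optimised at B3LYP-D3(BJ)/def2-SVP, are used at both levels.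

At B3LYP-D3(BJ)/def2-SVP, -51.1 kcal/mol is computed as the reaction energy of the cyanomethyl member, -51.9 kcal/mol as that of the trifluoromethoxy member, 0.8 kcal/mol from each other: no lower member is named.

At ωB97M-V/def2-TZVP the reaction energy of the cyanomethyl member is -53.0 kcal/mol and that of the trifluoromethoxy member -54.1 kcal/mol; the trifluoromethoxy member's reaction energy is the lower of the two, by 1.1 kcal/mol.

Subtracting the cyanomethyl member's reaction energy from the trifluoromethoxy member's gives the energy of a formal exchange: the trifluoromethoxy member's reaction forwards, the cyanomethyl member's backwards.

The step from B3LYP-D3(BJ)/def2-SVP to ωB97M-V/def2-TZVP changes the reaction energy of the cyanomethyl member by -1.9 kcal/mol and that of the trifluoromethoxy member by -2.2 kcal/mol; the difference reads -0.8 kcal/mol at B3LYP-D3(BJ)/def2-SVP and -1.1 kcal/mol at ωB97M-V/def2-TZVP and so changes by 0.3 kcal/mol.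

From 412 reactions of this class 570 pairs were formed and counted: 0.2 kcal/mol is the median size of a difference's change, 1.8 kcal/mol that of a reaction energy's shift; in eight pairs out of ten the change is 0.5 kcal/mol or less; 314 pairs can be ranked at B3LYP-D3(BJ)/def2-SVP, and at ωB97M-V/def2-TZVP the ranking is unchanged in 289, reversed in none and lost, as too close, in 25; this pair was itself counted.

Looking ahead to the next pair of this class, the difference at ωB97M-V/def2-TZVP can be put equal to the one at B3LYP-D3(BJ)/def2-SVP, a rule that is off by 0.5 kcal/mol or less eight times out of ten; the ranking is kept in 289 of 314 ranked pairs; one reaction energy alone shifts by 1.8 kcal/mol in the median, at least double the 0.2 kcal/mol of a difference; the counts compare one setting with the other and give no verdict on either level.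

For this pair the rule is off by 0.3 kcal/mol, a miss within the 0.5 kcal/mol that covers eight pairs in ten; at B3LYP-D3(BJ)/def2-SVP no lower member can be named, while at ωB97M-V/def2-TZVP the trifluoromethoxy member lies lower.

How often such an estimate holds was counted on some computed cases of the class; for further cases it may hold less often.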